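A: What can be said about this barrier before anything is computed for this molecule? I propose we read the drawings, then look at the case, then ask a class of related reactions for its number.

B: Start with the drawings, then.

A: The reactant is `N/[N:1]=[C:3](\N)N[O:5][CH:9]=O`. N1 is doubly bonded to C3 and carries an amino group. C3 carries a second amino group and a nitrogen, and that nitrogen is bonded to O5. O5 holds the formyl carbon C9.

B: And the product?

A: It is `N[N:1]([CH:9]=O)[C:3]1(N)N[O:5]1`. The formyl group now sits on N1, so C9-N1 forms and C9-O5 breaks. O5 becomes bonded to C3, so C3-O5 forms, and a three-membered ring of C3, its nitrogen and O5 closes. C3-N1 drops to a single bond.

B: Which atoms carry the change?

A: N1, C3, O5 and C9. At the transition state the reacting atoms form a ring of four atoms.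

B: Then the case itself. Under which convention do the energies stand?

A: For what follows, the level is ωB97M-V/def2-TZVP//B3LYP-D3(BJ)/def2-SVP in the gas phase and the energies are given in electronic energy, unless something else is named; a barrier is counted from the minimum at the reactant end of the path. For the formyl shift the saddle point stands at a barrier of 42.7 kcal/mol in electronic energy above the minimum at the reactant end of the path at ωB97M-V/def2-TZVP//B3LYP-D3(BJ)/def2-SVP in the gas phase.

B: And where does the product end lie?

A: The path ends with a reaction energy of 15.8 kcal/mol in electronic energy between the minima at the two ends of the path at ωB97M-V/def2-TZVP//B3LYP-D3(BJ)/def2-SVP in the gas phase.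

B: Now the class.

A: I can state by what it is one class and over which reactions it counts. What do the members share?

The members of the class share this much: C9-N1 and C3-O5 form, C9-O5 breaks, and C3-N1 changes its bond order, from one reactant molecule, in the RGD1 data set, computed anew at B3LYP-D3(BJ)/def2-SVP. Nothing else is shared by rule.

The numbers of the class are counted over 47 of the reactions of this class from the RGD1 data set that we have computed anew, each with a path of our own that joins its two ends.

B: What is the anchor?

A: The card has a median barrier of the class of 63.2 kcal/mol in electronic energy above the minimum at the reactant end of the path. Beside the median stands a 10th-percentile barrier of the class of 49.1 kcal/mol. For the products it has a median reaction energy of the class of 21.1 kcal/mol in electronic energy.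

B: What does the card say of our molecule when our molecule is taken out of the count?

A: Here the class card's estimate of 64.5 kcal/mol for the barrier in electronic energy above the minimum at the reactant end of the path at ωB97M-V/def2-TZVP//B3LYP-D3(BJ)/def2-SVP in the gas phase, made without this reaction, came out 21.8 kcal/mol too high.

B: How well does the card do on its own reactions?

A: The count yields a mean absolute error of 12.3 kcal/mol for the card's own estimate of the barrier in electronic energy (the median of the other members), each member left out in turn.

B: On to the lengths. What span does the breaking bond cover in the class?

A: The card runs from a 10th-percentile C9-O5 length of 1.67 Å at the transition states of the class to a 90th-percentile C9-O5 length of 2.28 Å. For the ring-closing bond it has a 10th-percentile C3-O5 length of 1.59 Å.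

B: And at our own saddle point?

A: The optimised structure has C9-N1 at 1.50 Å and C3-O5 at 1.98 Å and C9-O5 at 2.12 Å at the transition state.

B: How did the card do for the new bond to nitrogen?

A: For that bond, the class card's estimate of 2.21 Å for C9-N1 at the transition state, made without this reaction, came out 0.71 Å too long.

B: And for the two bonds at O5?

A: In turn, the class card's estimate of 1.71 Å for C3-O5 at the transition state, made without this reaction, came out 0.27 Å too short, and the class card's estimate of 2.18 Å for C9-O5 at the transition state, made without this reaction, came out 0.06 Å too long.

B: How do the two oxygen distances compare?

A: In the calculation, C9-O5 at the transition state, 2.12 Å, is longer than C3-O5, 1.98 Å.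

B: Lengths are one measure of progress. By what other measure can it be told?

A: For that, bond orders are Wiberg bond orders in the IAO basis, at B3LYP-D3(BJ)/def2-SVP.

B: Which of the two new bonds has come further?

A: By those orders, at the transition state, C9-N1 is further along than C3-O5.

B: And the breaking bond against the formyl transfer?

A: There, at the transition state, C9-O5 and C9-N1 are about equally far along.

B: Where along the path does the saddle point lie?

A: By the same orders, the transition state is central.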